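`O=c1o[cH:3][cH:9][cH:7][cH:6]1.O=C(C(F)(F)F)[CH:8]=[CH2:2]`

The bonds you have to make are C6-C8 and C3-C2, and you can read them off the reaction as drawn: `O=c1o[cH:3][cH:9][cH:7][cH:6]1.O=C(C(F)(F)F)[CH:8]=[CH2:2]>>O=C1O[C@@H:3]2[CH:9]=[CH:7][C@H:6]1[C@@H:8](C(=O)C(F)(F)F)[CH2:2]2`. As drawn, from left to right, this step is a Diels-Alder reaction of a 2-pyrone with an alkene. In the same step, C8-C2 drops to a single bond, C6-C7 and C9-C3 drop to single bonds, and C7-C9 rises to a double bond. No atom leaves either partner, and no bond is lost outright.

Now take the partners one at a time. The pyrone `O=c1[cH:6][cH:7][cH:9][cH:3]o1` is a ring of six atoms, one of them an oxygen, and a carbonyl group stands in the ring. In the labelled drawing, C6 is the carbon bonded to the ring carbonyl carbon, C3 is the carbon bonded to the ring oxygen, and C7 and C9 stand between them. The alkene `[CH2:2]=[CH:8]C(=O)C(F)(F)F` has C2 as its methylene end, and C8 bears a carbonyl group with a trifluoromethyl group on it. So C8 is the alkene carbon that meets C6, and the methylene end C2 meets C3. On the right side of the arrow, the ester link of the pyrone is still in place, now bridging C3 and C6.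

As you walk along the path you will want energies and bond orders, so two conventions come in here. For the energies, unless something else is named, barriers are counted from the complex of the two partners and given in electronic energy, in the gas phase, at B3LYP-D3(BJ)/def2-SVP. For the bonds, the bond orders are of Wiberg's kind, in the IAO basis and the charges are IAO charges.

Keep your eye on C2 and C3, and on C8 and C6 beside them. The point at 26% of the stretch of the path in which the bonds change has an electronic energy at B3LYP-D3(BJ)/def2-SVP in the gas phase of 14.2 kcal/mol above the complex of the two partners, with 2.66 Å for C6-C8 (bond order 0.12), 2.15 Å for C3-C2 (0.30). Where does the transition state lie? 38% of the stretch of the path in which the bonds change lies before the transition state. How far have the bond changes come there? Judged by how far the bond changes have come at the transition state, 37% on average (under 40% early, over 60% late), the transition state is early; the per cent of the stretch says where it lies on the way, which is another measure. And how high is it? The calculation gives a barrier of 16.7 kcal/mol in electronic energy above the complex of the two partners at B3LYP-D3(BJ)/def2-SVP in the gas phase. Beside it stands a barrier of 19.8 kcal/mol in electronic energy above the complex of the two partners at ωB97M-V/def2-TZVP//B3LYP-D3(BJ)/def2-SVP in the gas phase.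

Go on past the saddle point and look again at the same atoms, C6 and C8, C3 and C2. The point at 73% of the stretch of the path in which the bonds change has an electronic energy at B3LYP-D3(BJ)/def2-SVP in the gas phase of 4.4 kcal/mol above the complex of the two partners, with 2.13 Å for C6-C8 (bond order 0.58), 1.58 Å for C3-C2 (0.92). At 73% of that stretch the path is not yet at its end: the energy there lies 21.7 kcal/mol above the minimum at the product end of the path. The computed step has a -17.3 kcal/mol reaction energy in electronic energy between the minima at the two ends of the path at B3LYP-D3(BJ)/def2-SVP in the gas phase.

Do the two new bonds change together or one after the other? Along the path C6-C8 lags behind C3-C2. Where along the stretch is each of them at its midpoint? C3-C2 is half changed at 37% of the stretch of the path in which the bonds change, and C6-C8 is half changed at 63% of that stretch.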